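Which bonds change in `CC[N:9]=[N+:1]=[N-:7].CC(=O)[C:4](C)=[CH2:2]>>CC[N:9]1[N:1]=[N:7][CH2:2][C@:4]1(C)C(C)=O`, how far have they come at the transition state, and how high is the barrier?

C4 carries a methyl group and an acetyl group, and it is joined by the double bond to C2, a bare methylene end. N9 carries the ethyl group. N1 is the central nitrogen of the azide with the formal positive charge, and N7 is its terminal nitrogen with the formal negative charge. Two new bonds form, N9-C4 and N7-C2. C4-C2 drops to a single bond, and N9-N1 drops to a single bond. The product holds a ring of five atoms: N9, N1, N7, C2 and C4.

The step drawn here, read from left to right, is a 1,3-dipolar cycloaddition of an azide to an alkene.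

The forecaster reasoned that the ketone would draw electron density from the double bond and leave C2 the most depleted position. It mistook N7 for the more nucleophilic end of the azide, which is in fact the substituted nitrogen N9. The forecaster concluded that N7-C2 would be the leading contact and stand further along than N9-C4 at the transition state. It expected the methyl and acetyl groups on C4 and the ethyl group on N9 to keep N9-C4 long. N7-C2 should then be the shorter of the two contacts. The forecaster thought the azide a weak dipole and the double bond only moderately activated. It expected the methyl group on C4 to blunt that activation and add to the barrier.

At the saddle point the calculation has lengths of 2.18 Å for N9-C4 and 2.06 Å for N7-C2 at the transition state. The forecast of 2.40 Å for N9-C4 came out 0.22 Å too long. For the contact at the methylene end, the forecast of 2.15 Å for N7-C2 came out 0.09 Å too long, which counts as a hit. The finished ring has N9-C4 at 1.48 Å at the product end of the path and N7-C2 at 1.48 Å.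

How far have the bonds come? Here by bond order is meant the Wiberg bond order in the IAO basis, by charge the IAO charge, at B3LYP-D3(BJ)/def2-SVP. The new contacts show a bond order of 0.28 for N9-C4 at the transition state and a bond order of 0.42 for N7-C2, while the old bonds of the partners show a bond order of 1.46 for C4-C2 and a bond order of 1.45 for N9-N1. In terms of progress, N9-C4 stands at 30% of its change in bond order, and N7-C2 stands at 42% of its change in bond order. The blind forecast that N7-C2 would be further along than N9-C4 at the transition state has the numbers leaning its way: they put N7-C2 ahead, though not by enough on every measure for a firm call. The two forming bonds have made 36% of their change in bond order on average at the transition state, and the transition state is early. Along the whole route, the path runs in one stage.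

How high is the step? Note first that unless something else is named, an energy here is a free energy (harmonic, 1 M) at ωB97M-V/def2-TZVP on geometries from B3LYP-D3(BJ)/def2-SVP in the gas phase, and a barrier is counted from the complex of the two partners. The calculation gives a barrier of 25.7 kcal/mol in free energy (harmonic, 1 M) above the complex of the two partners at ωB97M-V/def2-TZVP//B3LYP-D3(BJ)/def2-SVP in the gas phase. The blind forecast of 24.0 kcal/mol for the barrier in free energy (harmonic, 1 M) above the complex of the two partners at ωB97M-V/def2-TZVP//B3LYP-D3(BJ)/def2-SVP in the gas phase came out 1.7 kcal/mol too low, which counts as a hit. The ring closes with a reaction energy of -16.5 kcal/mol in free energy (harmonic, 1 M) between the minima at the two ends of the path at ωB97M-V/def2-TZVP//B3LYP-D3(BJ)/def2-SVP in the gas phase.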